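`C[Si](C)(C)[C:8](=[CH2:7])[CH2:9][O:4][S@@:1](C)=O`

A: Take the ring of five atoms at the saddle point of this step, S1, O4, C9, C8 and C7: `C[Si](C)(C)[C:8](=[CH2:7])[CH2:9][O:4][S@@:1](C)=O>>C[Si](C)(C)[C:8]([CH2:7][S@:1](C)(=O)=[O:4])=[CH2:9]`.

B: Which bonds change inside that ring?

A: Read the two sides. On the left, O4 is bonded to C9 and to S1, and C7 is the methylene end of the double bond to C8, the carbon that carries the trimethylsilyl group. On the right, S1 is bonded to C7 and C9 has lost O4. So C7-S1 forms and C9-O4 breaks.

B: And the bonds that stay in place?

A: C7-C8 drops to a single bond, C8-C9 rises to a double bond, and O4-S1 gains double-bond character. Sulfur ends up bearing its methyl group, two doubly bonded oxygens and the new carbon.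

The step drawn here, read from left to right, is a [2,3] rearrangement of an allyl sulfinate to an allyl sulfone.

B: Where do the structures come from?

A: The saddle point and the minima on both sides were optimised at B3LYP-D3(BJ)/def2-SVP. Every other level here is a single point on those geometries.

B: Then three questions are open. How high is the barrier? What is the reaction energy? And how far do those numbers differ from level to level?

A: Start with the level of the geometries. Energies are given in electronic energy at B3LYP-D3(BJ)/def2-SVP in the gas phase, unless something else is named, and a barrier is counted from the reactant at its lowest located minimum. For the saddle point, the calculation gives a barrier of 33.7 kcal/mol in electronic energy above the reactant at its lowest located minimum at B3LYP-D3(BJ)/def2-SVP in the gas phase. For the whole step, it gives a 2.0 kcal/mol reaction energy in electronic energy between the separate, relaxed molecules of the two sides at B3LYP-D3(BJ)/def2-SVP in the gas phase.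

B: Keep the geometries and take the next level. What comes out?

A: On those geometries, the next single point comes with a barrier of 33.5 kcal/mol in electronic energy above the reactant at its lowest located minimum at B3LYP/6-31G(d)//B3LYP-D3(BJ)/def2-SVP in the gas phase. The step itself has a -0.5 kcal/mol reaction energy in electronic energy between the separate, relaxed molecules of the two sides at B3LYP/6-31G(d)//B3LYP-D3(BJ)/def2-SVP in the gas phase. Against the level of the geometries, in electronic energy in the gas phase, the change from B3LYP-D3(BJ)/def2-SVP to B3LYP/6-31G(d)//B3LYP-D3(BJ)/def2-SVP moves the barrier, counted from the reactant at its lowest located minimum, by 0.2 kcal/mol, which counts as about the same.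

B: And the level after that, on the same geometries?

A: Here the saddle point stands at a barrier of 41.0 kcal/mol in electronic energy above the reactant at its lowest located minimum at M06-2X/6-31G(d)//B3LYP-D3(BJ)/def2-SVP in the gas phase. The two sides are separated by a -1.2 kcal/mol reaction energy in electronic energy between the separate, relaxed molecules of the two sides at M06-2X/6-31G(d)//B3LYP-D3(BJ)/def2-SVP in the gas phase. For the shift, in electronic energy in the gas phase, the change from B3LYP-D3(BJ)/def2-SVP to M06-2X/6-31G(d)//B3LYP-D3(BJ)/def2-SVP raises the barrier, counted from the reactant at its lowest located minimum, by 7.3 kcal/mol.

B: One level remains. What does it give for the same structures?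

A: On the same geometries, the last single point yields a barrier of 35.9 kcal/mol in electronic energy above the reactant at its lowest located minimum at M06-2X/def2-TZVP//B3LYP-D3(BJ)/def2-SVP in the gas phase. For the step as a whole, there is a -11.0 kcal/mol reaction energy in electronic energy between the separate, relaxed molecules of the two sides at M06-2X/def2-TZVP//B3LYP-D3(BJ)/def2-SVP in the gas phase. Set against the level of the geometries, in electronic energy in the gas phase, the change from B3LYP-D3(BJ)/def2-SVP to M06-2X/def2-TZVP//B3LYP-D3(BJ)/def2-SVP raises the barrier, counted from the reactant at its lowest located minimum, by 2.2 kcal/mol.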